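Start with the ring of five reacting atoms at the saddle point of this step, `C[N-:6][N+:8]#[C:4]C(F)(F)F.CC(=O)[C:7](C)=[CH2:2]>>CC(=O)[C@:7]1(C)[N:6](C)[N:8]=[C:4](C(F)(F)F)[CH2:2]1`. Which atoms are they? The molecule `C[N-:6][N+:8]#[C:4]C(F)(F)F` brings three of them in a row: N6, N8 and C4. The molecule `[CH2:2]=[C:7](C)C(C)=O` brings two: C7 and C2.

Now look at what each atom carries. N6 has a methyl group and a formal negative charge. N8 has a formal positive charge and no substituent, and it is triple-bonded to C4. C4 carries the trifluoromethyl group. In the other molecule, C2 is a methylene end with two hydrogens, double-bonded to C7, and C7 carries a methyl group and an acetyl group.

How do these five atoms close up? N6 and C4 are the two ends of the three-atom chain, and C7 and C2 are the two ends of the double bond. Which end goes to which? The drawn product tells you: C4 bonds to the methylene carbon C2, and N6 bonds to C7, the carbon with the acetyl group. So C4-C2 forms and N6-C7 forms, two new bonds in the same step.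

What has to give way? C4-N8 drops to a double bond, and C2-C7 drops to a single bond. The product, `CC(=O)[C@@:7]1(C)[CH2:2][C:4](C(F)(F)F)=[N:8][N:6]1C`, has a ring of five atoms, and the formal charges on N6 and N8 are gone. N8 has just C4 and N6 as neighbours. C2 is a ring methylene between C7 and C4. No bond of the acetyl group changes, and none of the trifluoromethyl group.

And the transition state? The calculation has it with the acetyl carbonyl group s-trans to the reacting C2-C7 double bond. How high is the barrier to this ring closure?

Energies are electronic, at B3LYP-D3(BJ)/def2-SVP; the barrier is counted from the complex of the two partners; each number in a solvent rests on single points at the gas-phase geometries and is set against the gas phase; 0.5 kcal/mol or less counts as about the same. The calculation gives this step a barrier of 4.9 kcal/mol in the gas phase. Acetonitrile lowers the barrier by 0.5 kcal/mol in the conductor-like model and lowers it by 0.7 kcal/mol in SMD: the first counts as about the same as in the gas phase. Toluene lowers the barrier by 0.2 kcal/mol in the conductor-like model and lowers it by 0.3 kcal/mol in SMD: both count as about the same as in the gas phase. Acetonitrile and toluene leave the barrier 0.3 kcal/mol apart, which counts as about the same, both in the conductor-like model. By charge is meant the IAO charge. The labelled atoms are C2, C4, C7, N6 and N8 as drawn, and at them C4-C2 and N6-C7 form, C4-N8 drops to a double bond and C2-C7 drops to a single bond. At the transition state the labelled atoms bear 0.14 e less charge, signs aside, than at the reactant end of the path. In every 100 of the 7,221 steps computed alike whose labelled atoms bear over 0.10 e less charge, signs aside, at the transition state, acetonitrile in the conductor-like model lowers the barrier in 31, raises it in 32 and leaves it about the same in 37: this step belongs to the 37 with about the same barrier; in SMD acetonitrile lowers this step's barrier.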